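The reactant `O=[C:5]1[CH:2]=[CH:1][NH:9]1` is a ring of four atoms. C5 carries the carbonyl oxygen and is bonded to C2 on one side and to N9 on the other. N9 carries one hydrogen and is bonded to C1. C1 and C2 each carry one hydrogen and share the ring's carbon-carbon double bond.

Which bonds must change to reach `[H]/[N:9]=[CH:1]\[CH:2]=[C:5]=O`? N9-C5 breaks, and no new bond is made, so the ring becomes an open chain. In the drawn structures C5-C2 rises to a double bond, C1-C2 drops to a single bond, and N9-C1 rises to a double bond. The nitrogen keeps its hydrogen. C5 ends with a double bond to oxygen and a double bond to C2.

What would one expect from the structures alone? The forecaster reasoned that the small unsaturated ring starts from a raised energy, so that the opening should release energy and should cost a lesser climb than the opening of a plain ring of four carbons. The forecaster inferred that a step releasing energy should have an early transition state. It reasoned that the cleavage and the twisting of the two ends would go on in one motion, so the path should run in one stage over one saddle point.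

Two conventions come before the numbers. For the energies, the level is B3LYP-D3(BJ)/def2-SVP in the gas phase and the energies are given in electronic energy, unless something else is named; a barrier is counted from the minimum at the reactant end of the path. For the bonds, by bond order is meant the Wiberg bond order in the IAO basis.

Now the path, walked from the reactant end, with the eye on the one bond that breaks. How long is it in the middle of the stretch, and what has been paid there? In the calculation, at 49% of the stretch of the path in which the bonds change the electronic energy at B3LYP-D3(BJ)/def2-SVP in the gas phase is 16.4 kcal/mol above the minimum at the reactant end of the path, with N9-C5 at 1.95 Å (bond order 0.58).

Where does the saddle point lie? The transition state comes at 69% of the stretch of the path in which the bonds change. The reacting atoms form a ring of four atoms there. On its position, the blind forecast that the transition state would be early does not hold: judged by how far the bond changes have come, the transition state is central.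

How high is the top? The climb comes out as a barrier of 24.4 kcal/mol in electronic energy above the minimum at the reactant end of the path at B3LYP-D3(BJ)/def2-SVP in the gas phase. A single-point energy on the same geometry gives a barrier of 27.2 kcal/mol in electronic energy above the minimum at the reactant end of the path at ωB97M-V/def2-TZVP//B3LYP-D3(BJ)/def2-SVP in the gas phase. As to the height, the blind forecast of 24.0 kcal/mol for the barrier in electronic energy above the minimum at the reactant end of the path at B3LYP-D3(BJ)/def2-SVP in the gas phase lies 0.4 kcal/mol under the calculated value and counts as a hit.

What is left of the ring bond near the product end of the stretch? Beyond the saddle point, at 97% of the stretch of the path in which the bonds change the electronic energy at B3LYP-D3(BJ)/def2-SVP in the gas phase is 8.2 kcal/mol above the minimum at the reactant end of the path, with N9-C5 at 2.37 Å (bond order 0.12).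

One question remains, the shape of the path as a whole. The blind forecast that the path would run in one stage holds: the path has a single stage.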